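Any discussion of this case has to begin with the limits of what the forecaster had in hand. It could see the connectivity at both ends of the step, the substituents on the chain and the list of bonds that change, along with the level and the medium in question. It could see no energy, no distance, no bond order and no charge, and nothing of the path between the two ends.

As drawn, from left to right, this step is a 1,5-shift of a silyl group between the two oxygens of a silyl enol ether of a 1,3-dicarbonyl compound.

The drawn structures settle the connectivity. In the reactant, `CC[C:6](=[O:9])/[C:1](Cl)=[C:8](/C)[O:3][SiH:5](C)C`, C6 carries an ethyl group and the carbonyl oxygen O9, C1 carries the chlorine, and C8 carries a methyl group and O3. Si5 is attached to O3 and bears two methyl groups and one hydrogen. In the product, `CC/[C:6]([O:9][SiH:5](C)C)=[C:1](\Cl)[C:8](C)=[O:3]`, Si5 is attached to O9, and O3 is the carbonyl oxygen on C8. The O9-Si5 bond forms and the O3-Si5 bond breaks. C6-C1 and C8-O3 each rise to a double bond, and O9-C6 and C1-C8 each drop to a single bond.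

The forecaster reasoned that the two ends were nearly equivalent. It mistakenly expected the extra methyl on the side of C6 to give the product a slightly more substituted double bond, though the carbon-carbon double bond is tetrasubstituted in both reactant and product. On the forecaster's reasoning, the step should be close to thermoneutral or very slightly downhill. A nearly symmetric and nearly thermoneutral transfer should have a central transition state. The forecaster pictured both silicon-oxygen bonds as stretched beyond a normal covalent bond but shorter than a loose dative contact. It expected the two lengths to be almost equal, with the forming O9-Si5 bond marginally the longer. The forecaster thought that the chlorine on C1 would draw electron density from the conjugated system. It reasoned that O9 would then be a poorer donor toward silicon, and that the barrier would stand above that of an unsubstituted diketone. The forecaster assumed that the small silyl group would offer low resistance at silicon. The forecaster concluded with a figure for the barrier and a figure for each of the two lengths.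

The geometry comes from the optimised structures. The silicon starts from an O3-Si5 distance of 1.72 Å at the reactant end of the path. The transition state located in the calculation has a single imaginary frequency of 134i cm-1 and an O3-Si5 distance of 1.92 Å at the transition state. The forecast of 1.90 Å for O3-Si5 came out 0.02 Å too short, which counts as a hit. On the other oxygen, the same structure has an O9-Si5 distance of 1.94 Å. The forecast of 1.92 Å for O9-Si5 came out 0.02 Å too short, which counts as a hit. Set side by side, O9-Si5 at the transition state, 1.94 Å, and O3-Si5, 1.92 Å, are about the same. Within the motion across the saddle, of the stretching of the two forming and breaking bonds in the imaginary mode, O9-Si5 makes up 49%; of the stretching of the two forming and breaking bonds in the imaginary mode, O3-Si5 makes up 51%. The forming bond ends at an O9-Si5 distance of 1.72 Å at the product end of the path.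

The electronic description needs its convention: charges are IAO charges and bond orders are Wiberg bond orders in the IAO basis, at B3LYP-D3(BJ)/def2-SVP. The two bonds to silicon carry a bond order of 0.45 for O9-Si5 at the transition state and a bond order of 0.45 for O3-Si5. Along the carbon chain the computed structure has a bond order of 1.30 for C6-C1 and a bond order of 1.33 for C1-C8. The two carbon-oxygen bonds show a bond order of 1.39 for C8-O3 and a bond order of 1.42 for O9-C6. The departing oxygen goes from O3 with a charge of -0.53 e at the reactant end of the path to O3 with a charge of -0.46 e at the transition state. The migrating silicon goes from Si5 with a charge of 1.15 e at the reactant end of the path to Si5 with a charge of 1.13 e at the transition state. How far has each bond come? O9-Si5 stands at 61% of its change in bond order, and O3-Si5 stands at 37% of its change in bond order. On average the two forming and breaking bonds stand at 49% of their change in bond order. The blind forecast that the transition state would be central holds: this is a central transition state.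

Energies come at the end of this account. Barriers are counted from the minimum at the reactant end of the path; unless something else is named they are given in electronic energy with zero-point energy, in the gas phase, at ωB97X-D/def2-SVP//B3LYP-D3(BJ)/def2-SVP. Between the two ends the calculation places a 0.7 kcal/mol reaction energy in electronic energy with zero-point energy between the minima at the two ends of the path at ωB97X-D/def2-SVP//B3LYP-D3(BJ)/def2-SVP in the gas phase. Among the continuum treatments, going from the gas phase to the SMD (solvation model based on density) continuum model of toluene at B3LYP-D3(BJ)/def2-SVP, in electronic energy, moves the barrier, counted from the reactant at its lowest located minimum, by 0.4 kcal/mol, which counts as about the same. For the polar medium, going from the gas phase to the SMD (solvation model based on density) continuum model of acetonitrile at B3LYP-D3(BJ)/def2-SVP, in electronic energy, moves the barrier, counted from the reactant at its lowest located minimum, by 0.9 kcal/mol, which counts as about the same. With the saddle point and the minima on both sides kept as optimised at B3LYP-D3(BJ)/def2-SVP, the barrier in electronic energy with zero-point energy above the minimum at the reactant end of the path in the gas phase comes to 6.9 kcal/mol at B3LYP-D3(BJ)/def2-SVP, 6.6 kcal/mol at B3LYP/6-31G(d), 5.6 kcal/mol at PBE0-D3(BJ)/def2-SVP, 8.0 kcal/mol at ωB97X-D/def2-TZVP and 7.3 kcal/mol at ωB97X-D/def2-SVP. The blind forecast of 22.0 kcal/mol for the barrier in electronic energy with zero-point energy above the minimum at the reactant end of the path at ωB97X-D/def2-SVP//B3LYP-D3(BJ)/def2-SVP in the gas phase came out 14.7 kcal/mol too high.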